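The question is what barrier and reaction energy each level of theory gives for one step, and how far each barrier differs from that at the level where the geometry was found.

In `FC(F)[CH2:7][OH:9].C1C[C:8](=[O:5])C1>>FC(F)[CH:7]=[O:9].C1C[CH:8]([OH:5])C1`, C7 bears a difluoromethyl group and the hydrogen H7 beside the oxygen O9, which holds H9; C8 is the carbonyl carbon of a four-membered ring, with O5 as its oxygen. H7-C7 and O9-H9 break, while H7-C8 and H9-O5 form. C7-O9 rises to a double bond and C8-O5 drops to a single bond. As drawn, from left to right, this step is an uncatalysed transfer of two hydrogens from an alcohol to a carbonyl group.

How high is the saddle point of this step, and what separates the two sides in energy? The saddle point and the minima on both sides were optimised at B3LYP-D3(BJ)/def2-SVP, and each other level is a single point on those geometries. Here the level is B3LYP-D3(BJ)/def2-SVP in the gas phase, energies are told in electronic energy and a barrier is measured from the separated molecules, save where something else is named.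

The geometry's own level gives a barrier of 24.8 kcal/mol above the separated molecules, in electronic energy at B3LYP-D3(BJ)/def2-SVP in the gas phase. For the two sides, the calculation has a reaction energy that comes to 13.3 kcal/mol between the separate, relaxed molecules of the two sides, in electronic energy at B3LYP-D3(BJ)/def2-SVP in the gas phase.

What happens when the functional changes and the basis set stays? This single point gives a barrier of 22.9 kcal/mol above the separated molecules, in electronic energy at PBE0-D3(BJ)/def2-SVP//B3LYP-D3(BJ)/def2-SVP in the gas phase. Beside it stands a reaction energy that comes to 13.6 kcal/mol between the separate, relaxed molecules of the two sides, in electronic energy at PBE0-D3(BJ)/def2-SVP//B3LYP-D3(BJ)/def2-SVP in the gas phase. In electronic energy in the gas phase, the change from B3LYP-D3(BJ)/def2-SVP to PBE0-D3(BJ)/def2-SVP//B3LYP-D3(BJ)/def2-SVP lowers the barrier, counted from the separated molecules, by 1.9 kcal/mol.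

The next level keeps the functional of the geometry and takes another basis set. Its single point gives a barrier of 31.2 kcal/mol above the separated molecules, in electronic energy at B3LYP-D3(BJ)/def2-TZVP//B3LYP-D3(BJ)/def2-SVP in the gas phase. The two sides come out with a reaction energy that comes to 13.4 kcal/mol between the separate, relaxed molecules of the two sides, in electronic energy at B3LYP-D3(BJ)/def2-TZVP//B3LYP-D3(BJ)/def2-SVP in the gas phase. In electronic energy in the gas phase, the change from B3LYP-D3(BJ)/def2-SVP to B3LYP-D3(BJ)/def2-TZVP//B3LYP-D3(BJ)/def2-SVP raises the barrier, counted from the separated molecules, by 6.4 kcal/mol.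

Two levels then share another functional and differ in basis set. The first of them gives a barrier of 31.3 kcal/mol above the separated molecules, in electronic energy at M06-2X/6-31G(d)//B3LYP-D3(BJ)/def2-SVP in the gas phase. With it goes a reaction energy that comes to 13.2 kcal/mol between the separate, relaxed molecules of the two sides, in electronic energy at M06-2X/6-31G(d)//B3LYP-D3(BJ)/def2-SVP in the gas phase. In electronic energy in the gas phase, the change from B3LYP-D3(BJ)/def2-SVP to M06-2X/6-31G(d)//B3LYP-D3(BJ)/def2-SVP raises the barrier, counted from the separated molecules, by 6.5 kcal/mol.

The second gives a barrier of 33.6 kcal/mol above the separated molecules, in electronic energy at M06-2X/6-311+G(d,p)//B3LYP-D3(BJ)/def2-SVP in the gas phase. Its counterpart for the two sides is a reaction energy that comes to 13.1 kcal/mol between the separate, relaxed molecules of the two sides, in electronic energy at M06-2X/6-311+G(d,p)//B3LYP-D3(BJ)/def2-SVP in the gas phase. In electronic energy in the gas phase, the change from B3LYP-D3(BJ)/def2-SVP to M06-2X/6-311+G(d,p)//B3LYP-D3(BJ)/def2-SVP raises the barrier, counted from the separated molecules, by 8.8 kcal/mol.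

One level remains, with a functional not yet met. The calculation there has a barrier of 34.6 kcal/mol above the separated molecules, in electronic energy at ωB97M-V/def2-TZVP//B3LYP-D3(BJ)/def2-SVP in the gas phase. For the two sides it has a reaction energy that comes to 12.7 kcal/mol between the separate, relaxed molecules of the two sides, in electronic energy at ωB97M-V/def2-TZVP//B3LYP-D3(BJ)/def2-SVP in the gas phase. In electronic energy in the gas phase, the change from B3LYP-D3(BJ)/def2-SVP to ωB97M-V/def2-TZVP//B3LYP-D3(BJ)/def2-SVP raises the barrier, counted from the separated molecules, by 9.8 kcal/mol.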